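Start with the drawing, and look at what sits on the reacting atoms: `FC(F)(F)[C:7](C(F)(F)F)=[O+:9][O-:3].COCC[OH:8]>>COCC[O:8][C:7](C(F)(F)F)(C(F)(F)F)[O:9][OH:3]`. C7 carries two trifluoromethyl groups and is double-bonded to O9. O9 bears a positive formal charge and is joined to O3, which bears a negative one. On the other molecule, O8 carries H8 and a two-carbon chain that ends in a methoxy group.

The step drawn here, read from left to right, is an addition of the O-H bond of a single water or alcohol molecule across a carbonyl oxide, computed in the gas phase. Partner A is `[O-:3][O+:9]=[C:7](C(F)(F)F)C(F)(F)F`, which bears O3, C7 and O9, and partner B is `COCC[OH:8]`, which bears H8 and O8.

What has to change? C7-O8 forms, O3-H8 forms and O8-H8 breaks, while C7-O9 drops to a single bond. That leaves you with some open questions. How long are these bonds at the transition state? Which partner gives electrons? How high is the barrier, and where does the step end?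

Take the geometry now. The optimised transition state has lengths of 2.06 Å for C7-O8 and 1.69 Å for O3-H8 and 1.02 Å for O8-H8 at the transition state. For scale, the path ends with C7-O8 measuring 1.37 Å at the product end of the path and O3-H8 measuring 0.97 Å, and it opens with O8-H8 measuring 0.97 Å at the reactant end of the path.

Lengths alone give you no common scale across the three bonds, so you need another measure: the charges are IAO charges and the bond orders are of Wiberg's kind, in the IAO basis, at B3LYP-D3(BJ)/def2-SVP. On that measure, C7-O8 stands at 23% of its change in bond order at the transition state, and O3-H8 stands at 16% of its change in bond order. Next, O8-H8 stands at 15% of its change in bond order, and at the transition state, O3-H8 and O8-H8 are about equally far along. Where does that place the structure between the two ends? On average the three forming and breaking bonds stand at 18% of their change in bond order at the transition state, and the saddle point is early.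

And the electrons, which way do they go? In the calculation, partner B has given up 0.15 e of charge at the transition state, and partner A has taken up 0.15 e of charge at the transition state. The frontier orbitals belong beside that: the gap from the HOMO of partner B to the LUMO of partner A at B3LYP-D3(BJ)/def2-SVP, 2.6 eV, is smaller than the gap from the HOMO of partner A to the LUMO of partner B at B3LYP-D3(BJ)/def2-SVP, 9.2 eV.

Now for the climb. Here the level is ωB97M-V/def2-TZVP//B3LYP-D3(BJ)/def2-SVP in the gas phase, energies are told in electronic energy and a barrier is measured from the complex of the two partners, save where something else is named. The calculation gives a barrier of 0.7 kcal/mol at ωB97M-V/def2-TZVP//B3LYP-D3(BJ)/def2-SVP in the gas phase, in electronic energy, above the complex of the two partners. And the end of the step? The path finishes with a reaction energy of -52.1 kcal/mol at ωB97M-V/def2-TZVP//B3LYP-D3(BJ)/def2-SVP in the gas phase, in electronic energy, between the minima at the two ends of the path.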